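How much does it cost to make the one new carbon-carbon bond in this step? The reaction as drawn is `Clc1nc(N(C)C)cc(c1)[C:7](=[CH2:3])c1ccc(OC)c(O)c1.C[C:2](C)C>>Oc1c(ccc(c1)[C:7]([CH2:3][C:2](C)(C)C)c1cc(Cl)nc(N(C)C)c1)OC`. The step is an addition of a carbon radical to the methylene carbon of a vinyl arene.

What can the drawing alone tell us? The substrate carries a double bond between C7 and C3. C3 is the methylene end and bears two hydrogens. C7 bears two rings: a benzene ring with a methoxy and a hydroxy group, and a pyridine ring with a chloro and a dimethylamino group. The tert-butyl radical has its unpaired electron on C2, which bears three methyl groups. C3-C2 forms, and nothing breaks. C3-C7 becomes a single bond. In the product, the unpaired electron stands on C7, which keeps both rings.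

A drawing gives neither lengths nor energies, so what has to be known next? How far apart are C3 and C2 at the saddle point, and what has happened there to the double bond? The transition state has C3-C2 of length 2.36 Å in the transition structure, alongside C3-C7 at 1.36 Å at the transition state. What do these bonds look like on either side of it? The reactant has a C3-C7 separation of 1.33 Å at the path's start. The product has a C3-C2 separation of 1.55 Å at the end of the path, alongside C3-C7 at 1.50 Å in the path's last minimum.

Lengths alone say nothing about cost, and a cost needs a stated convention. For the energies, the zero is the complex of the two partners, in gas-phase electronic energy. Coordinates and energies were taken from a neural network potential, OrbMol v2. How high, then, is the climb to this transition state? This addition has a barrier that comes to 5.2 kcal/mol. And what of the energy on the product side? The calculation arrives at a reaction energy that comes to -28.4 kcal/mol between the two end minima. Only one starting arrangement and conformer of the partners was followed. The potential was built to copy ωB97M-V with def2-TZVPD.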